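Start with what the forecaster could see, and what not. It had the structures, the bonds that change, the level, the medium and the question; it had no number of the calculation. You stand in the same place at this moment, so let us read the drawing together.

Here is the reaction as drawn: `CO[C:6]([CH:8]=[CH2:3])=[CH2:7].O=C1C=C(Cl)C(=O)[CH:4]=[CH:2]1>>CO[C:6]1=[CH:8][CH2:3][C@H:2]2C(=O)C=C(Cl)C(=O)[C@H:4]2[CH2:7]1`.

As drawn, from left to right, this step is a Diels-Alder reaction.

Partner A is `[CH2:3]=[CH:8][C:6](=[CH2:7])OC`, which bears C3, C6, C7 and C8, and partner B is `O=C1[CH:2]=[CH:4]C(=O)C(Cl)=C1`, which bears C2 and C4.

What can you read off these structures? C6 of partner A carries the methoxy group and is double-bonded to C7, one end of the chain. C8 is double-bonded to C3, the other end. Partner B has a ring with two double bonds between its carbons. C2 and C4 share one of them, each bears a hydrogen, and each stands next to a carbonyl carbon. The chlorine sits on the other double bond of the ring. Two bonds form, C3-C2 and C7-C4, and they close a new ring of six atoms. C8-C6 rises to a double bond, while C3-C8, C6-C7 and C2-C4 each drop to a single bond.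

What would you reason from there? The forecaster reasoned that the methoxy group would push electron density into partner A, most of all at C7. C7 should then be the most nucleophilic end, with C3 less activated. Both C2 and C4 were thought to be electrophilic. The chlorine might slightly favour C2 as the acceptor. The forecaster judged the methoxy group to be the stronger influence. C7-C4 should therefore be the more advanced bond at the transition state, and C3-C2 should trail it, still the longer of the two.

How high should the barrier be? The forecaster thought partner B a good partner for this step and partner A strongly activated, so the barrier should be low. And the look of the transition state? The forecaster reasoned that a strongly exothermic step with a good pairing should come early, with both forming bonds still long.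

Now to the calculation. It locates a transition state with a single imaginary frequency of 435i cm-1, and the path runs in one stage. The transition state is endo: the rest of the ring that holds C2 and C4 points towards C8 and C6.

Take the bond at the far side of the methoxy group's influence, C3-C2. The structures on the path carry a C3-C2 distance of 1.54 Å at the product end of the path and a C3-C2 distance of 2.23 Å at the transition state.

The forecast of 2.45 Å for C3-C2 came out 0.22 Å too long.

Now the other forming bond. The optimised structures have a C7-C4 distance of 1.53 Å at the product end of the path and a C7-C4 distance of 2.18 Å at the transition state.

The forecast of 2.15 Å for C7-C4 came out 0.03 Å too short, which counts as a hit.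

Lengths are one measure, and bond orders are another. The charges are IAO charges and the bond orders are of Wiberg's kind, in the IAO basis, at B3LYP-D3(BJ)/def2-SVP. The forming bonds stand at C3-C2 with a bond order of 0.35 at the transition state and C7-C4 with a bond order of 0.38. Along the chain of partner A you read C8-C6 with a bond order of 1.32, C3-C8 with a bond order of 1.50 and C6-C7 with a bond order of 1.37. In partner B the bond to watch is C2-C4 with a bond order of 1.38.

What share of the road has been covered? C3-C2 stands at 35% of its change in bond order, and C7-C4 stands at 38% of its change in bond order. The two forming bonds have made 36% of their change in bond order on average.

The blind forecast that the transition state would be early holds: the saddle point is early.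

Which way does charge move between the partners? Partner A has given up 0.22 e of charge at the transition state, and partner B has taken up 0.22 e of charge at the transition state.

Now the energies. The level is ωB97M-V/def2-TZVP//B3LYP-D3(BJ)/def2-SVP in the gas phase and the energies are given in electronic energy, unless something else is named; a barrier is counted from the separated molecules.

Where do the frontier orbitals stand? Partner A brings the HOMO of partner A at -6.0 eV at B3LYP-D3(BJ)/def2-SVP, and partner B brings the LUMO of partner B at -3.9 eV at B3LYP-D3(BJ)/def2-SVP. The gap from the HOMO of partner B to the LUMO of partner A at B3LYP-D3(BJ)/def2-SVP, 7.0 eV, is larger than the gap from the HOMO of partner A to the LUMO of partner B at B3LYP-D3(BJ)/def2-SVP, 2.2 eV.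

What does it cost to bring the two partners into their transition-state shapes, and what comes back? The 21.9 kcal/mol of electronic energy to distort partner A, the 10.7 kcal/mol of electronic energy to distort partner B and the electronic interaction energy of -28.2 kcal/mol between them add up to the barrier of 4.4 kcal/mol in electronic energy above the separated molecules at B3LYP-D3(BJ)/def2-SVP in the gas phase.

Over the whole step you then have a -45.6 kcal/mol reaction energy in electronic energy between the separate, relaxed molecules of the two sides at ωB97M-V/def2-TZVP//B3LYP-D3(BJ)/def2-SVP in the gas phase.

Last comes the height itself. The calculation arrives at a barrier of 12.5 kcal/mol in electronic energy above the separated molecules at ωB97M-V/def2-TZVP//B3LYP-D3(BJ)/def2-SVP in the gas phase.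

The blind forecast of 12.0 kcal/mol for the barrier in electronic energy above the separated molecules at ωB97M-V/def2-TZVP//B3LYP-D3(BJ)/def2-SVP in the gas phase came out 0.5 kcal/mol too low, which counts as a hit.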